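`O=[C:7]=[CH:1]F.COCC[CH:8]=[O:4]`

Start with the bonds to be made and changed, C1-C8, C7-O4, C1-C7 and C8-O4, all four labelled in the reaction as drawn: `O=[C:7]=[CH:1]F.COCC[CH:8]=[O:4]>>COCC[C@@H:8]1[C@@H:1](F)[C:7](=O)[O:4]1`. As drawn, from left to right, this step is a [2+2] cycloaddition of a ketene with a carbonyl compound to a beta-lactone.

The ketene partner is fluoroketene, `O=[C:7]=[CH:1]F`. C7 is its central carbon, with two double bonds, one to an unlabelled oxygen and one to C1. C1 is the end carbon and carries one fluorine and one hydrogen. The carbonyl partner is an aldehyde, `COCC[CH:8]=[O:4]`. Its carbonyl carbon, C8, carries one hydrogen and a chain of two methylene groups that ends in a methoxy group. O4 is the carbonyl oxygen, double-bonded to C8 and bearing nothing else.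

Two bonds form, and each joins an atom of one molecule to an atom of the other. C1-C8 forms between the fluorine-bearing carbon of the ketene and the aldehyde carbon. C7-O4 forms between the central ketene carbon and the aldehyde oxygen. C1-C7 drops to a single bond, and C8-O4 drops to a single bond, so the atoms of each pair stay joined. The unlabelled oxygen keeps its double bond to C7, and the fluorine, the two hydrogens and the methoxy-bearing chain stay on their carbons.

New in the product, `COCC[C@@H:8]1[C@@H:1](F)[C:7](=O)[O:4]1`, is a four-membered ring of C1, C7, O4 and C8, made of three carbons and one oxygen. C7 is now a ring carbonyl carbon bonded to O4, and C1 and C8 are stereocentres, each drawn with a defined configuration.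

Gas phase, electronic energies, barriers from the separated molecules; the geometries come from B3LYP-D3(BJ)/def2-SVP. This step's barrier is 4.6 kcal/mol at B3LYP-D3(BJ)/def2-SVP and 9.8 kcal/mol at ωB97M-V/def2-TZVP: it moves by +5.2 kcal/mol. Of its class 357 steps are computed alike: for them that move has a median of +4.8 kcal/mol, and eight of ten lie between +3.5 kcal/mol and +6.6 kcal/mol: this step lies inside that span. Add the class's median to a barrier at B3LYP-D3(BJ)/def2-SVP: in eight of ten or more of these steps the sum lay within 1.8 kcal/mol of the barrier at ωB97M-V/def2-TZVP; on a next step of the class allow for as much. Tried on this step: 9.4 kcal/mol expected, 9.8 kcal/mol found at ωB97M-V/def2-TZVP: off by 0.4 kcal/mol, inside the allowance.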